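`F[C:12]1=[CH:9][CH2:13][CH2:1][CH:4]=[CH:7]1.O=C1OC(=O)[CH:6]=[CH:11]1`

Which bonds have to be made and broken here: just H13-C13, C1-H1, H13-C11 and H1-C6, or do the ring bonds change as well?

Start with the drawing: `F[C:12]1=[CH:9][CH2:13][CH2:1][CH:4]=[CH:7]1.O=C1OC(=O)[CH:6]=[CH:11]1>>F[c:12]1[cH:9][cH:13][cH:1][cH:4][cH:7]1.O=C1OC(=O)[CH2:6][CH2:11]1`

As drawn, from left to right, this step is a transfer of two hydrogens from a dihydroarene to an alkene, drawn as one step.

The bonds to be made are H13-C11 and H1-C6, and the bonds to be broken are H13-C13 and C1-H1, so two form and two break. The ring bonds change as well, and the structures show how.

The molecule on the left of the drawing is a six-membered carbon ring. C13 and C1 are its two saturated carbons. They are bonded to each other, and each carries two hydrogens, with H13 on C13 and H1 on C1. C13 has C9 as its other ring neighbour, and C1 has C4. The double bonds of this ring are C12-C9 and C4-C7, and a single bond joins C12 to C7. The fluorine stands on C12.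

The molecule on the right of the arrow's left side is maleic anhydride, a five-membered ring of four carbons and one oxygen. C6 and C11 are joined by a double bond. Each bears one hydrogen and is bonded to a carbonyl carbon, and the ring oxygen links the two carbonyl carbons.

H13 passes from C13 to C11, and H1 passes from C1 to C6. C11-C6 drops to a single bond. C13-C1, C13-C9, C1-C4 and C12-C7 gain double-bond character, and C4-C7 and C12-C9 become bonds of a benzene ring.

What is new on the right is that benzene ring, with fluorine on C12 and one hydrogen each on C13 and C1, and succinic anhydride, with two hydrogens each on C6 and C11.

In this class two molecules meet at the saddle point; level, geometries and harmonic frequencies: B3LYP-D3(BJ)/def2-SVP, gas phase; both barriers count from the separated molecules. Vibrations keep half a quantum each even at absolute zero: the zero-point energy; its change on the way to the saddle point goes into the barrier. In electronic energy 16.9 kcal/mol, with zero-point energy 13.4 kcal/mol: this reaction's correction comes to -3.5 kcal/mol. 33 reactions counted for the class: a median correction of -3.2 kcal/mol, four in five between -3.5 kcal/mol and -2.4 kcal/mol. Among these reactions a correction of -3.2 kcal/mol brought the electronic barrier to the one with zero-point energy, within a margin of 0.8 kcal/mol, in at least four cases in five. Here: 13.7 kcal/mol with the median correction, 13.4 kcal/mol by the calculation: 0.3 kcal/mol apart, inside the margin. This step's electronic barrier is better taken from ωB97M-V/def2-TZVP, which on the same geometries gives 28.8 kcal/mol.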